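On seeing `COC[c:5]1[n:8][n:3][n:1](C)[n:9]1>>COC[C:5]#[N+:9][N-:1]C.[N:8]#[N:3]`, the forecaster thought of what the ring would have to give up.

As drawn, from left to right, this step is a loss of dinitrogen from a 2,5-disubstituted tetrazole to a nitrile imine.

What does the drawing show? A five-membered ring holds C5, N8, N3, N1 and N9. The methoxymethyl group stands on C5 and a methyl group stands on N1. The bonds C5-N8 and N1-N3 break. N8 and N3 leave as dinitrogen, and C5, N9 and N1 remain joined as an open chain.

How costly should that be? The forecaster reasoned that neither the methoxymethyl group nor the methyl group would give the nitrile imine strong stabilization. It concluded that the stabilization of the ring would have to be paid for almost in full. It reasoned that the barrier should carry that price.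

What should the transition state look like? The forecaster reasoned that the step would cost enthalpy and that the fragments would gain their stabilization only at the end of the path, so the transition state should be late and product-like. It reasoned that the weakly releasing group on C5 would let C5-N8 lengthen considerably. The forecaster expected N1-N3 to be well stretched too, and it expected C5-N8 to be slightly longer than N1-N3 at the transition state.

How high is the climb? Energies are given in free energy (low modes after Grimme, 1 atm) at ωB97M-V/def2-TZVP//B3LYP-D3(BJ)/def2-SVP in the gas phase, unless something else is named, and a barrier is counted from the minimum at the reactant end of the path. The calculation gives a barrier of 45.9 kcal/mol in free energy (low modes after Grimme, 1 atm) above the minimum at the reactant end of the path at ωB97M-V/def2-TZVP//B3LYP-D3(BJ)/def2-SVP in the gas phase. The blind forecast of 41.0 kcal/mol for the barrier in free energy (low modes after Grimme, 1 atm) above the minimum at the reactant end of the path at ωB97M-V/def2-TZVP//B3LYP-D3(BJ)/def2-SVP in the gas phase came out 4.9 kcal/mol too low. The step as a whole comes with a reaction energy in free energy (low modes after Grimme, 1 atm) between the minima at the two ends of the path at ωB97M-V/def2-TZVP//B3LYP-D3(BJ)/def2-SVP in the gas phase that comes to 16.3 kcal/mol. The path has a single stage, and its saddle point has a single imaginary frequency of 442i cm-1.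

How far do the ring bonds stretch? The closed ring has a C5-N8 distance of 1.36 Å at the reactant end of the path, and the optimised structure of the saddle point has a C5-N8 distance of 1.79 Å at the transition state. The forecast of 2.12 Å for C5-N8 came out 0.33 Å too long. The other breaking bond starts from an N1-N3 distance of 1.33 Å at the reactant end of the path and stands at an N1-N3 distance of 2.18 Å at the transition state. The forecast of 2.02 Å for N1-N3 came out 0.16 Å too short. The expectation that C5-N8 would be slightly longer than N1-N3 at the transition state does not hold: N1-N3 is the longer of the two.

What happens on the atoms of the ring? The charges are IAO charges and the bond orders are of Wiberg's kind, in the IAO basis, at B3LYP-D3(BJ)/def2-SVP. N1 carries 0.15 e on N1 at the reactant end of the path and -0.18 e on N1 at the transition state. C5 carries 0.16 e on C5 at the reactant end of the path and 0.04 e on C5 at the transition state. The departing pair has -0.22 e on N8 at the reactant end of the path and -0.06 e on N8 at the transition state, and its partner has -0.10 e on N3 at the reactant end of the path and -0.04 e on N3 at the transition state.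

What do the bonds that survive look like at the saddle point? The structure has a C5-N9 bond order of 1.83 and an N3-N8 bond order of 2.52.

And what moves in the motion across the saddle point? Of the stretching of the two breaking bonds in the imaginary mode, C5-N8 makes up 87%; of the stretching of the two breaking bonds in the imaginary mode, N1-N3 makes up 13%.

How far has the step come at that point? The two breaking bonds keep a C5-N8 bond order of 0.53 at the transition state and an N1-N3 bond order of 0.32. C5-N8 stands at 61% of its change in bond order, and N1-N3 stands at 76% of its change in bond order. The two breaking bonds have made 68% of their change in bond order on average. The blind forecast that the transition state would be late holds: this is a late transition state.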